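Four rings in this one, strung together by single bonds: a six-membered benzoic acid ring, a five-membered imidazole ring, a six-membered aryl ring carrying chlorine, and a benzyl ring out at the end of an ether link. `c1[cH:3][c:4](-[n:2]2[c:6](-[c:8]3[cH:9]c(cc[c:5]3[O:11]Cc3ccccc3)Cl)[cH:7]n[cH:1]2)cc(C(=O)O)c1` Reading the labels, N2 of the imidazole is bonded to C4 of the benzoic acid ring, and the acid group sits two ring bonds away from C4. C6, the imidazole carbon beside N2, is bonded to C8 of the aryl ring. On that aryl ring, C5 holds O11, which leads through a methylene carbon to the benzyl ring, and the chlorine sits on the ring carbon beside C9. The source of coordinates and energies is OrbMol v2 (a neural network potential). The bond that moves is C6-C8, the hinge between the imidazole and the aryl ring. The step is a turn about the bond between two aromatic rings, through the flat form. Around C6-C8, N2 bears an aryl ring, C7 bears a hydrogen, C5 bears an ether oxygen and C9 bears a hydrogen. Every bond stays in place from start to end. Going through the plane brings N2 past C9 and C7 past C5. The passage with N2 facing C5 was not computed.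

The drawing leaves a few things open, and I want them written down first. How far do the two rings swing? How snug do the two passing contacts get? Does the hinge bond itself change, and does the angle at C8 open up? Do the groups on either side stay still or go along? What does the whole turn cost, and where does the end sit against the start?

Shape first. The twist of one ring against the other moves from about 45° through 1° at the transition state to about 45°. At the saddle point the torsion angle N2-C6-C8-C5 comes to -179°. Where N2 passes C9, C4···H9 closes to 2.26 Å at the saddle point. Where C7 passes C5, the nearest approach is H7···O11 at 2.20 Å. At the saddle point C6-C8 is 1.48 Å; it is 1.47 Å before the turn and 1.47 Å after the turn. The angle C6-C8-C5 stays at 121° throughout. The group joined through C4-N2 turns as well, and C5-O11 turns as well on the way.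

The potential approximates ωB97M-V with def2-TZVPD. Now for the energies along this same path. Gas-phase electronic energy is meant, measured from the starting form. The path tops out at a saddle point 7.4 kcal/mol above the start. The path was followed from a single starting conformer. The end lies 3.4 kcal/mol above the start. After the turn, the molecule faces a barrier of 4.0 kcal/mol for the way back.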